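We start with what the forecaster had in front of it: the two structures, the bond that changes, the level, the medium and the question. It had no number from the calculation. On the board goes the step as drawn: `C[C:8]1(C)[CH:5]=[CH:7][C:6](c2ccc([N+](=O)[O-])cc2)=[CH:3][S:2]1>>C[C:8](C)=[CH:5]/[CH:7]=[C:6](/c1ccc([N+](=O)[O-])cc1)[CH:3]=[S:2]`. As drawn, from left to right, this step is a six-electron ring opening of a 2H-thiopyran, in which the bond from sulfur to the saturated ring carbon breaks, to an open-chain thiocarbonyl compound with a cis middle double bond.

Let us read the ring. Going round it we pass S2, C3, C6, C7, C5 and C8, six atoms, and then we are back at sulfur. C8 is the saturated carbon and carries two methyl groups. C6 carries the nitrophenyl group, and C3, C5 and C7 each carry one hydrogen. The ring holds two carbon-carbon double bonds, C5-C7 and C6-C3. S2-C8 breaks. Reading round the ring, S2-C3 rises to a double bond, C8-C5 rises to a double bond and C7-C6 rises to a double bond, while C5-C7 drops to a single bond and C6-C3 drops to a single bond. The open chain then has a thiocarbonyl group at one end and C8, with its two methyl groups, at the other.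

What can we ask of this? How high is the climb, how long is S2-C8 at the top, and how far along the path does the top lie? The forecaster reasoned that a soft carbon-sulfur single bond would loosen easily. The forecaster argued that the two methyl groups on C8 would stabilize the emerging double bond there and lower the barrier. The forecaster reasoned that the thiocarbonyl group would be a poor analogue of a carbonyl, and that the open form would lie clearly above the closed ring. An uphill step should put the transition state nearer the product, and that transition state should be late. S2-C8 should be stretched well beyond a normal single bond, yet it should stop short of a nonbonded separation. The forecaster inferred a barrier from that balance of easy loosening against the cost of the open form, and it guessed a length for S2-C8 as well.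

Now we turn to the calculation. For everything on the board, energies are given in electronic energy with zero-point energy at PBE0-D3(BJ)/def2-TZVP//B3LYP-D3(BJ)/def2-SVP in the gas phase, unless something else is named, and a barrier is counted from the reactant at its lowest located minimum. Up to the transition state, the calculation gives a barrier in electronic energy with zero-point energy above the reactant at its lowest located minimum at PBE0-D3(BJ)/def2-TZVP//B3LYP-D3(BJ)/def2-SVP in the gas phase that comes to 27.4 kcal/mol. The blind forecast of 27.0 kcal/mol for the barrier in electronic energy with zero-point energy above the reactant at its lowest located minimum at PBE0-D3(BJ)/def2-TZVP//B3LYP-D3(BJ)/def2-SVP in the gas phase came out 0.4 kcal/mol too low, which counts as a hit. Across the whole step we write down a reaction energy of 17.4 kcal/mol in electronic energy with zero-point energy between the separate, relaxed molecules of the two sides at PBE0-D3(BJ)/def2-TZVP//B3LYP-D3(BJ)/def2-SVP in the gas phase.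

Next, the breaking bond. The optimised structures have an S2-C8 distance of 1.86 Å at the reactant end of the path and an S2-C8 distance of 2.71 Å at the transition state. The forecast of 2.35 Å for S2-C8 came out 0.36 Å too short.

To see how far the bonds have come, we need one convention: bond orders are Wiberg bond orders in the IAO basis and charges are IAO charges, at B3LYP-D3(BJ)/def2-SVP. Sulfur and C8 are the two ends of the breaking bond, and we set their charges side by side. On the sulfur side we note 0.19 e on S2 at the reactant end of the path and -0.05 e on S2 at the transition state. On the carbon side we note -0.01 e on C8 at the reactant end of the path and 0.14 e on C8 at the transition state. At the transition state we write down S2-C8 with a bond order of 0.23, S2-C3 with a bond order of 1.61 and C8-C5 with a bond order of 1.48. Round the rest of the ring stand C7-C6 with a bond order of 1.39, C5-C7 with a bond order of 1.37 and C6-C3 with a bond order of 1.29. Along the path the bonds change in one stage. S2-C8 has covered 79% of the way to its product bond order at the transition state. And the look of the transition state: the blind forecast that the transition state would be late holds: this is a late transition state.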